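In `CC(=O)[C:8]#[N+:2][N-:4]C` an acetyl group sits on C8 and a methyl group on N4, and N2 stands between these two atoms. In `CC[C:1]#[CH:7]` an ethyl group sits on C1, while C7 carries a hydrogen. One end of the reacting chain of three atoms therefore bears the acetyl group, and the other end bears the methyl group.

The two partners join as drawn: `CC(=O)[C:8]#[N+:2][N-:4]C.CC[C:1]#[CH:7]>>CC[c:1]1[c:8](C(C)=O)[n:2][n:4](C)[cH:7]1`. The new bonds are C8-C1 and N4-C7. The product holds a five-membered ring.

The step drawn here, read from left to right, is a 1,3-dipolar cycloaddition of a nitrile imine to an alkyne.

What should a step like this cost? The forecaster reasoned that this dipole was reactive toward a simple alkyne. It expected a small frontier-orbital gap between the partners. It also expected the acetyl group to raise the barrier through conjugation with the dipole.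

How far down should the product lie? The forecaster reasoned that two pi bonds were traded for two sigma bonds. It expected the new pyrazole ring to add to the energy released.

How high, then, is the barrier? Here the level is ωB97M-V/def2-TZVP//B3LYP-D3(BJ)/def2-SVP in the gas phase, energies are told in electronic energy and a barrier is measured from the complex of the two partners, save where something else is named. The calculation finds a 12.8 kcal/mol barrier above the complex of the two partners, in electronic energy at ωB97M-V/def2-TZVP//B3LYP-D3(BJ)/def2-SVP in the gas phase. The blind forecast of 13.0 kcal/mol for the barrier in electronic energy above the complex of the two partners at ωB97M-V/def2-TZVP//B3LYP-D3(BJ)/def2-SVP in the gas phase was 0.2 kcal/mol too high, which counts as a hit.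

Does that number depend on the method applied to the same structures? The barrier in electronic energy above the complex of the two partners in the gas phase, always with the saddle point and the minima on both sides as optimised at B3LYP-D3(BJ)/def2-SVP, comes to 10.7 kcal/mol at B3LYP-D3(BJ)/def2-SVP, 13.0 kcal/mol at ωB97X-D/6-311+G(d,p), 12.9 kcal/mol at ωB97X-D/def2-SVP, 13.9 kcal/mol at ωB97X-D/def2-TZVP and 12.8 kcal/mol at ωB97M-V/def2-TZVP. The shifts against the geometry's own method come one by one. Set against B3LYP-D3(BJ)/def2-SVP, ωB97X-D/def2-SVP//B3LYP-D3(BJ)/def2-SVP raises the barrier, counted from the complex of the two partners, by 2.2 kcal/mol; both barriers are in electronic energy in the gas phase. Next in the row, set against B3LYP-D3(BJ)/def2-SVP, ωB97X-D/6-311+G(d,p)//B3LYP-D3(BJ)/def2-SVP raises the barrier, counted from the complex of the two partners, by 2.3 kcal/mol; both barriers are in electronic energy in the gas phase. The remaining comparison is that set against B3LYP-D3(BJ)/def2-SVP, ωB97X-D/def2-TZVP//B3LYP-D3(BJ)/def2-SVP raises the barrier, counted from the complex of the two partners, by 3.2 kcal/mol; both barriers are in electronic energy in the gas phase.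

What does a solvent model do to the same climb? Four models were tried, two for each solvent. At B3LYP-D3(BJ)/def2-SVP, in electronic energy, a conductor-like polarizable continuum model of toluene in place of the gas phase moves the barrier, counted from the complex of the two partners, by 0.5 kcal/mol: the two values count as about the same. Alongside it, at B3LYP-D3(BJ)/def2-SVP, in electronic energy, the SMD (solvation model based on density) continuum model of toluene in place of the gas phase moves the barrier, counted from the complex of the two partners, by 0.6 kcal/mol: the two values count as about the same. For the second solvent, at B3LYP-D3(BJ)/def2-SVP, in electronic energy, a conductor-like polarizable continuum model of acetonitrile in place of the gas phase moves the barrier, counted from the complex of the two partners, by 0.9 kcal/mol: the two values count as about the same. Alongside that, at B3LYP-D3(BJ)/def2-SVP, in electronic energy, the SMD (solvation model based on density) continuum model of acetonitrile in place of the gas phase raises the barrier, counted from the complex of the two partners, by 1.1 kcal/mol.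

Where does the step lead once the ring has closed? The step ends in a reaction energy of -107.0 kcal/mol between the minima at the two ends of the path, in electronic energy at B3LYP-D3(BJ)/def2-SVP in the gas phase. The path closes with a reaction energy of -110.4 kcal/mol between the minima at the two ends of the path, in electronic energy at ωB97M-V/def2-TZVP//B3LYP-D3(BJ)/def2-SVP in the gas phase. The blind forecast of -72.0 kcal/mol for the reaction energy in electronic energy between the minima at the two ends of the path at ωB97M-V/def2-TZVP//B3LYP-D3(BJ)/def2-SVP in the gas phase was 38.4 kcal/mol too high.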